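Which groups sit at the reacting atoms? In propene, `C[CH:7]=[CH2:5]`, C7 bears a methyl group and one hydrogen, and C5 is a methylene end, double-bonded to C7. In isocyanic acid, `N=[C:3]=[O:6]`, C3 carries two double bonds, one to O6 and one to a nitrogen that bears one hydrogen, and O6 bears no further group.

The reaction as drawn is `C[CH:7]=[CH2:5].N=[C:3]=[O:6]>>[H]/N=[C:3]1\[O:6][CH:7](C)[CH2:5]1`.

Sorted by what happens to the bonds, this step stands with steps that start from two molecules, from a public data set, recomputed at one level, in which likewise a carbon-carbon bond forms, a carbon-oxygen bond forms, a carbon-carbon double bond becomes a single bond and a carbon-oxygen double bond becomes a single bond. Membership goes by the changing bonds and by which of them share an atom, not by what else the molecules bear; the largest member has 10 non-hydrogen atoms.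

Which atoms of the two molecules join? C5-C3 forms, a new bond from the methylene end of propene to the carbon of isocyanic acid. C7-O6 forms, a new bond from the methyl-bearing carbon to the oxygen.

What becomes of the double bonds that these atoms held? C7-C5 drops to a single bond, and C3-O6 drops to a single bond.

What shape do the reacting atoms take at the saddle point? C3, C5, C7 and O6 form a ring of four atoms there.

What is new in the product? `[H]/N=[C:3]1\[O:6][CH:7](C)[CH2:5]1` holds a ring of one oxygen and three carbons, closed by the two new bonds. C7 now bears O6, C5, the methyl group and one hydrogen; C5 is a methylene group between C3 and C7; C3 bears O6, C5 and the imine nitrogen.

In this class two molecules meet at the saddle point; its barriers here are measured from the separated molecules, at B3LYP-D3(BJ)/def2-SVP, on that level's own geometries and harmonic frequencies, each gas ideal at 1 atm, 298.15 K. A free energy of activation holds more than the electronic barrier: the changes in zero-point energy and thermal enthalpy, and the entropy change times minus the temperature. For this step the calculation gives 48.9 kcal/mol in electronic energy and 61.1 kcal/mol in free energy: its correction is +12.2 kcal/mol. +12.0 kcal/mol is the entropy term by itself: where two molecules moved and turned freely, one unit does so at the saddle point, and the rest has become vibration.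

+13.7 kcal/mol is the median correction over 181 of the class's steps, and +12.1 kcal/mol to +15.3 kcal/mol holds four in five of them; the step told here lies inside that range. An estimate for a further step of the class: its electronic barrier and 13.7 kcal/mol on top, give or take 1.6 kcal/mol; at least four counted steps in five bear that out. This step's own sum, 62.6 kcal/mol, misses the computed 61.1 kcal/mol by 1.5 kcal/mol: inside the margin.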